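Which bonds carry the change in this one step, and how high is its barrier?

The step, with the reacting atoms labelled, is `Cc1cc(O)c(=O)c(O)c2c1C[C@H:3]([C@:2](C)(C[S@+]([O-])c1ccccc1)[O:1][C:8](C)=[O:7])CC2>>C[C:8]([OH:7])=[O:1].Cc1cc(O)c(=O)c(O)c2c1C/[C:3](=[C:2](\C)C[S@+]([O-])c1ccccc1)CC2`.

In kind, the step is a loss of acetic acid from an acetate.

Which bonds have to change? Reading the two sides, O1-C2 breaks, C3-H3 breaks and O7-H3 forms. H3 changes partner, from C3 to O7. The acetate group is involved at both of its oxygens. In the reactant, O1 joins C8 to C2 and O7 is the doubly bonded oxygen on C8. In acetic acid the two roles are exchanged: C8-O7 drops to a single bond and C8-O1 rises to a double bond. C2-C3 becomes double as well.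

Which groups sit on the reacting atoms? The reactant holds two fused rings, one of six atoms and one of seven. The ring of seven atoms bears a ketone oxygen, two hydroxyl groups and a methyl group. C3 belongs to the other ring and bears H3. C2 carries a methyl group, O1 and a methylene group bound to a sulfur atom. That sulfur also bears a phenyl group and an oxygen, and it is drawn with a formal positive charge against a formal negative charge on its oxygen. In the product, C2 keeps its methyl and its sulfur-bearing methylene, and C3 keeps its two ring neighbours.

How far apart are these atoms at the saddle point? Does H3 lie nearer to C3 or to O7, and how far does O1 stand from C2? For comparison, the computation gives O1-C2 at 1.46 Å at the reactant end of the path and a C3-H3 distance of 1.10 Å in the path's first minimum. The saddle point shows 1.42 Å for O7-H3 and 2.11 Å for O1-C2 and 1.24 Å for C3-H3. The bond that forms comes to an O7-H3 distance of 0.98 Å at the path's product end.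

What do these distances mean for the bonding? Bonding comes next, and Wiberg bond orders come from GFN2-xTB. For the three drawn bonds, the saddle point has a bond order of 0.26 for O7-H3 at the transition state and a bond order of 0.24 for O1-C2. The hydrogen's bond to carbon stands at a bond order of 0.53 for C3-H3.

And the bonds that change between single and double? The acetate carbon shows a bond order of 1.44 for C8-O7 and a bond order of 1.48 for C8-O1. The link between the two carbons shows a bond order of 1.29 for C2-C3.

How high is the barrier, then? For the energies, gas-phase free energy (Grimme's treatment of low modes, 298 K, 1 atm) is meant, counted from the reactant-side minimum. Structures and energies were computed with OrbMol v2, a neural network potential. The potential imitates ωB97M-V/def2-TZVPD. Every electronic energy includes a correction from a small network taught on related steps at the potential's target DFT level. For the climb itself, this step carries a 39.8 kcal/mol barrier. One initial conformer lies behind the barrier.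

And where does the step finish? The computation gives a reaction energy of -2.8 kcal/mol between the two end minima, where the products lie together as one complex. The correction enters the electronic energy only, and the thermal terms are the potential's own.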